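`C[C:3](C)=[CH:2]OC(F)(F)F.C[C:4](=[O:9])[O:1][OH:7]>>C[C:3]1(C)[C@H:2](OC(F)(F)F)[O:7]1.C[C:4]([OH:9])=[O:1]`

`C[C:3](C)=[CH:2]Br.C[C:4](=[O:9])[O:1][OH:7]>>C[C:3]1(C)[C@@H:2](Br)[O:7]1.C[C:4]([OH:9])=[O:1]`

Each of the two reactions drawn here, read from left to right, is an epoxidation of an alkene by a peracid (the Prilezhaev reaction).

What stays the same in both reactions is the oxidant, peracetic acid, and the carbon frame of the alkene. In the alkene, C3 carries two methyl groups and is double-bonded to C2, which carries one hydrogen. In the peracid, C4 carries a methyl group, a doubly bonded O9 and a singly bonded O1; O1 is joined to O7, and O7 carries H7. O7 is the oxygen that passes to the alkene in both reactions: C3-O7 and C2-O7 form, while O7-O1 and O7-H7 break. H7 ends up on O9, where H7-O9 forms. C3-C2 drops to a single bond, O1-C4 rises to a double bond, and C4-O9 drops to a single bond. The one group that is changed sits on C2, an atom that gains a bond to O7. The trifluoromethoxy member has a trifluoromethoxy group there, attached through its own oxygen, and the bromo member has a bromine atom. The products are acetic acid and an epoxide that keeps the two methyl groups on C3 and the varied group on C2. This epoxide is a three-membered ring of two carbons and one oxygen.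

The two barriers have the same kind of zero: the separated molecules; the energies at both levels rest on the geometries optimised at B3LYP-D3(BJ)/def2-SVP; all barriers here are electronic energies in the gas phase; no lower barrier is named where the two lie within 1.0 kcal/mol.

At B3LYP-D3(BJ)/def2-SVP, the trifluoromethoxy member has a barrier of 10.4 kcal/mol and the bromo member one of 12.8 kcal/mol; between the two lies a gap of 2.4 kcal/mol, the trifluoromethoxy member being the lower.

The trifluoromethoxy member's barrier stands at 22.6 kcal/mol and the bromo member's at 24.9 kcal/mol at ωB97M-V/def2-TZVP: the two lie 2.3 kcal/mol apart, and the trifluoromethoxy member has the lower barrier.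

The trifluoromethoxy member's barrier moves by +12.2 kcal/mol from B3LYP-D3(BJ)/def2-SVP to ωB97M-V/def2-TZVP, the bromo member's by +12.1 kcal/mol; the gap between the two, counted as the bromo member's barrier less the trifluoromethoxy member's, changes from +2.4 kcal/mol to +2.3 kcal/mol, by 0.1 kcal/mol.

With 474 pairs of 397 reactions of this class counted, the same change of level moves a barrier by 11.5 kcal/mol in the median and a pair's gap by 0.7 kcal/mol, sizes without sign; eight of ten gaps move by 1.3 kcal/mol or less; of the 354 pairs whose gap is called at B3LYP-D3(BJ)/def2-SVP, the order at ωB97M-V/def2-TZVP is the same in 334, the reverse in 2 and too close to call in 18; this pair is among those counted.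

When a further pair of the class is taken up, take the gap at B3LYP-D3(BJ)/def2-SVP as the estimate of the gap at ωB97M-V/def2-TZVP, usually to within 1.3 kcal/mol; the barriers themselves move at least twice as far: 11.5 kcal/mol in the median against 0.7 kcal/mol; these numbers leave aside how near either level comes to the truth.

The gap of this pair moves by 0.1 kcal/mol, which lies within the 1.3 kcal/mol that covers eight cases of ten; and the order stands: the lower barrier is the trifluoromethoxy member's at B3LYP-D3(BJ)/def2-SVP and at ωB97M-V/def2-TZVP.

How often such an estimate holds was counted on some computed cases of the class; for further cases it may hold less often.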